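Which bonds are made and which change in `O=[C:9]=[CH:7]Cl.COC(=O)[CH:4]=[O:8]>>COC(=O)[C@@H:4]1[C@@H:7](Cl)[C:9](=O)[O:8]1`, and what barrier does the calculation give for this step?

As drawn, from left to right, this step is a [2+2] cycloaddition of a ketene with a carbonyl compound to a beta-lactone.

Two bonds have to form: C7-C4, from the chlorine-bearing carbon of the ketene to the aldehyde carbon of its partner, and C9-O8, from the central ketene carbon to the aldehyde oxygen. As drawn, no bond breaks outright. Two double bonds change instead: C7-C9 drops to a single bond, and C4-O8 drops to a single bond. Each partner gives two atoms to the reaction: C7 and C9 from the ketene, C4 and O8 from the carbonyl compound.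

Let us take the partners in turn. The ketene `O=[C:9]=[CH:7]Cl` has C9 at its centre. C9 carries two double bonds, one to the terminal oxygen and one to C7, and it bears no hydrogen. C7 carries a chlorine and a hydrogen. The carbonyl compound `COC(=O)[CH:4]=[O:8]` holds two carbonyl groups, and one of them reacts. That one is the aldehyde group, with C4 doubly bonded to O8 and a hydrogen on C4. The other substituent on C4 is the methyl ester group, drawn unchanged on both sides of the arrow.

In the product `COC(=O)[C@H:4]1[O:8][C:9](=O)[C@@H:7]1Cl`, a four-membered ring of C4, C7, C9 and O8 is new. C4 now bears its hydrogen and the ester group, C7 its chlorine and hydrogen, and C9 the exocyclic carbonyl oxygen. C4 and C7 are both drawn as stereocentres, each with its configuration specified.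

Barriers from the separated molecules, in electronic energy, in the gas phase, on geometries optimised at B3LYP-D3(BJ)/def2-SVP.

The barrier of this step: 17.7 kcal/mol at M06-2X/def2-TZVP; 16.7 kcal/mol at ωB97M-V/def2-TZVP; the move, -1.0 kcal/mol.

The class's own record, 357 steps computed alike: a median move of -0.9 kcal/mol, eight of ten from -1.3 kcal/mol to 0.0 kcal/mol: this step lies inside that span.

Add the class's median to a barrier at M06-2X/def2-TZVP: in eight of ten or more of these steps the sum lay within 0.9 kcal/mol of the barrier at ωB97M-V/def2-TZVP; on a next step of the class allow for as much.

Tried on this step: 16.8 kcal/mol expected, 16.7 kcal/mol found at ωB97M-V/def2-TZVP: off by 0.1 kcal/mol, inside the allowance.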